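`C/[C-:3]=[N+:5](\C)[C:4]#N`

How wide is the gap between this step's barriers from two kinds of calculation, where does that gap stand among steps of the same class, and what allowance does a next step of the class need? As drawn, a methyl group sits on C3, which carries the formal negative charge, and N5, which carries the formal positive charge, bears another methyl group and the cyano group whose carbon is C4: `C/[C-:3]=[N+:5](\C)[C:4]#N>>C/[C:3]([C:4]#N)=[N:5]\C`. A class here gathers steps in which the same bonds change; in this step a carbon-carbon bond forms and a carbon-nitrogen bond breaks; its fellow members are steps that start from one molecule, from a public data set, recomputed here. Of a structure only the changing bonds, and which of them have an atom in common, decide on membership; 10 non-hydrogen atoms is the largest member's size. The reactant is a single open-chain molecule of six non-hydrogen atoms, overall neutral, with its two formal charges on the neighbouring atoms C3 and N5, which are joined by a double bond. C4 is bonded to N5 and, by a triple bond, to the nitrogen of the cyano group. In the step N5-C4 breaks and C3-C4 forms, and at the saddle point C3, N5 and C4 form a ring of three atoms. The product is a neutral imine: what is new in it is the C3-C4 bond, C3 now bears the methyl group and the cyano group, N5 bears its methyl group alone, and neither atom has a formal charge. The geometries come from B3LYP-D3(BJ)/def2-SVP; the barriers, electronic energies in the gas phase, count from the minimum at the reactant end of the path. At B3LYP-D3(BJ)/def2-SVP this step's barrier is 31.1 kcal/mol, at ωB97M-V/def2-TZVP 34.8 kcal/mol: a move by +3.7 kcal/mol. Its class, 155 steps computed alike, has a median of +0.3 kcal/mol for that change, with eight of ten from -5.1 kcal/mol to +6.3 kcal/mol: this step lies inside that span. The class's median move is small, +0.3 kcal/mol, so it is the allowance that counts; for a next step computed alike expect the barrier at ωB97M-V/def2-TZVP within 6.0 kcal/mol of its barrier at B3LYP-D3(BJ)/def2-SVP plus the class's median: it held in eight of ten or more of these steps. With nothing added this step's barrier at B3LYP-D3(BJ)/def2-SVP lies 3.7 kcal/mol from the one at ωB97M-V/def2-TZVP; the class's median brings it to 31.4 kcal/mol, which is 3.4 kcal/mol off: within the allowance. This step belongs to the 155 steps counted.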